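The forecaster could see the structures and the bonds that change. It could see no number of the calculation, neither an energy nor a length. I put myself in the same seat. Here is the step as drawn: `CCC[NH2+:10][C@@](OCC(F)(F)F)([O-:9])[C@@H]1[C@@H](c2ccc(cc2)OC)O1.c1cc[nH:7][c:8](c1)=[O:1]>>FC(F)(CO[C@@]([NH:10]CCC)([C@@H]1[C@@H](c2ccc(cc2)OC)O1)[OH:9])F.c1ccc[c:8]([OH:1])[n:7]1`. The change drawn is a proton relay through 2-pyridone which converts a zwitterionic tetrahedral adduct into the neutral form.

I read the structures. The substrate carries a positive charge on N10 and a negative charge on O9, and both atoms sit on one carbon. That carbon also bears the trifluoroethoxy group and the epoxide ring. The pyridone carries H7 on N7 and a carbonyl oxygen, O1, on C8. Two bonds form: O9-H7 and H10-O1. Two bonds break: N10-H10 and N7-H7. That much is drawn, and I commit to it.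

What would the forecaster make of this? It reasoned that separated charges on atoms bound to the same carbon would be strongly destabilised in the gas phase. It concluded that neutralising them should release a great deal of energy. The forecaster reasoned that this release would press the barrier down. What remained should be the cost of reorganising the contacts between the two molecules and the pyridone's loss of its lactam character.

I turn to the bonds. The forecaster judged the oxyanion to be the most powerful driving force. H7 should therefore sit nearer O9 than N7. The O9-H7 distance should be only modestly longer than a normal bond. The forecaster reasoned that the pyridone oxygen would become more basic once H7 had moved. That oxygen should then pull on H10. H10 should be less advanced, with N10-H10 clearly stretched from its usual length.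

I leave the reasoning there and turn to the calculation. The scale is gas-phase electronic energy, from the reactant-side minimum; in that minimum the molecules lie together as a single complex. The origin of the energies and geometries is OrbMol v2, which is a neural network potential. The step itself comes with a reaction energy of -2.1 kcal/mol, between the minima at either end, the products lying together as one complex. At this level, and between these minima, less energy is released than the forecaster expected. The computation yields a 4.8 kcal/mol barrier. The blind forecast of 3.0 kcal/mol for the barrier lay 1.8 kcal/mol too low. The barrier is counted from a single arrangement and conformer of the partners, and a lower one is not ruled out.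

Now the bonds. I go to the pyridone side, where N7-H7 breaks and H10-O1 forms. GFN2-xTB supplied the bond orders, of Wiberg's kind. For the bond at N7 I set N7-H7 measuring 1.05 Å at the path's start beside N7-H7 at 1.36 Å in the transition structure. I add N7-H7 with a bond order of 0.36. For the bond at O1 I set H10-O1 measuring 1.00 Å in the path's last minimum beside H10-O1 measuring 1.43 Å at the saddle point. I add H10-O1 with a bond order of 0.23. The carbonyl group shows O1-C8 with a bond order of 1.37.

Now the oxyanion oxygen. I note O9-H7 with a bond order of 0.51. Its lengths come next, O9-H7 measuring 0.99 Å at the path's product end beside an O9-H7 separation of 1.15 Å at the transition state. The guess of 1.12 Å for O9-H7 proved 0.03 Å too short.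

Last comes the charged nitrogen. Here I note N10-H10 with a bond order of 0.65. I set N10-H10 measuring 1.05 Å at the reactant end of the path beside N10-H10 measuring 1.12 Å at the saddle. The guess of 1.18 Å for N10-H10 turned out 0.06 Å too long. The potential was built to copy ωB97M-V in def2-TZVPD. The energy of the saddle point was lowered by three tenths of a kcal/mol, to agree with DFT on steps of this kind. Zero-point energy is missing from the electronic energies, while a hydrogen moves in this step.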